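The question: which bonds change when a diazo ester meets an alkene with two cyano groups on one carbon, and how high is the barrier of that step?

The structures as drawn, `CC[C:6](C(=O)OC)=[N+:1]=[N-:8].N#C[C:7](C#N)=[CH2:2]>>CC[C@:6]1(C(=O)OC)[N:1]=[N:8][CH2:2][C:7]1(C#N)C#N`, put an ethyl group and a methyl ester group on C6 and two cyano groups on C7. C6 is double-bonded to N1, and N1 is double-bonded to the terminal nitrogen N8. N1 carries a formal positive charge and N8 a formal negative charge. The other partner has its carbon-carbon double bond between C7 and the methylene end C2, which bears two hydrogens and no other group.

The product shows how the ends pair up: C6 is joined to C7, and N8 is joined to C2. Two bonds form in the same step, C6-C7 and N8-C2. C6-N1 drops to a single bond, and C7-C2 drops to a single bond. The two nitrogens are drawn with a double bond on both sides of the arrow, and the product carries no formal charges.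

The ring of the product has five atoms and runs from C6 through N1, N8, C2 and C7 back to C6. C6 and C7 are neighbours in this ring, and neither bears a hydrogen. The four groups on C6 are all different, and the product is drawn with one configuration there. The ethyl group and the ester group stay on C6, and both cyano groups stay on C7, with their own bonds untouched. In the transition state of this step the ester carbonyl group is s-trans to the reacting C6-N1 double bond, and the reacting atoms form a ring of five atoms.

No structure was relaxed in a solvent: each number there rests on single points at the gas-phase geometries and is set against the gas phase; energies are electronic, at B3LYP-D3(BJ)/def2-SVP, the barrier counted from the complex of the two partners; 0.5 kcal/mol or less counts as about the same. The calculation finds a barrier of 15.1 kcal/mol in the gas phase for this step. For acetonitrile, the conductor-like model lowers the barrier by 0.9 kcal/mol; SMD lowers it by 1.5 kcal/mol. For toluene, the conductor-like model lowers the barrier by 0.6 kcal/mol; SMD lowers it by 0.8 kcal/mol. Between the two solvents in the conductor-like model the barrier differs by 0.3 kcal/mol, which counts as about the same. Charges are IAO charges. The labelled atoms are C6, N1 and N8 of the diazo unit and C7 and C2 of the alkene: C6-C7 and N8-C2 form between them, C6-N1 and C7-C2 drop to single bonds, and N1-N8 is drawn double on both sides. The labelled atoms bear 0.17 e less charge, whatever its sign, at the transition state than at the reactant end of the path. In every 100 steps computed alike whose labelled atoms bear over 0.10 e less charge, signs aside, at the transition state, acetonitrile in the conductor-like model lowers the barrier in 31, raises it in 34 and leaves it about the same in 35: this step belongs to the 31 with the lower barrier; in SMD acetonitrile lowers this step's barrier.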